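Bonds to make and break, by label, straight from the drawing: `c1c(C(=O)O)[c:4]c(c(c1)F)N(C(c1cn(c2c1cccc2)C(=O)C)=O)C[CH:8]=[CH2:6]>>c1ccc2c(c1)c(C(=O)N1C[CH:8][CH2:6][c:4]3c(C(=O)O)ccc(F)c31)cn2C(=O)C`. C6-C4 is the one new bond. Nothing in the drawing breaks outright, and C6-C8, the double bond of the allyl group, falls to a single bond. Read left to right, the step is a six-membered ring closure by an aryl radical on an allyl group.

Next, what sits around those atoms. C4 is the radical carbon of the benzene ring, and its two ring neighbours are the carbon carrying the amide nitrogen and the carbon carrying the carboxylic acid group. A fluorine stands on the other ring position next to the nitrogen-bearing carbon. The amide nitrogen holds the allyl group through its methylene, and the amide carbonyl is attached to the acetylated indole. C6 is the terminal methylene of the allyl group and C8 its inner carbon, which carries the unpaired electron in the product.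

Open questions for later me: how far apart are C6 and C4 at the transition state? Has C6-C8 moved from its reactant length there? How high is the barrier, and where does the step finish?

The transition state has C6-C4 measuring 2.38 Å in the transition state and C6-C8 measuring 1.34 Å at the saddle point. For the two sides, the optimised structures have a C6-C8 separation of 1.32 Å at the reactant end, then C6-C8 measuring 1.49 Å at the path's end alongside C6-C4 measuring 1.52 Å at the product end of the path.

Now the energies: numbers mean gas-phase free energy (298 K, 1 atm, Grimme's treatment of low modes), measured from the path's first minimum. The origin of both energies and geometries is a neural network potential, OrbMol v2. For the height of this step, the calculation shows a 3.5 kcal/mol barrier. The step finishes with a reaction energy that comes to -35.9 kcal/mol between the two end minima. The path was followed from a single initial conformer. The potential was built to copy ωB97M-V with def2-TZVPD.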